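`CO/[CH:9]=[CH:2]\[CH:8]=[CH2:3].C[C:5]#[C:7]C#N>>CO[C@H:9]1[CH:2]=[CH:8][CH2:3][C:7](C#N)=[C:5]1C`

`Cl/[CH:9]=[CH:2]\[CH:8]=[CH2:3].C[C:5]#[C:7]C#N>>C[C:5]1=[C:7](C#N)[CH2:3][CH:8]=[CH:2][C@@H:9]1Cl`

Each of the two reactions drawn here, read from left to right, is a Diels-Alder reaction with an alkyne as the dienophile.

In the methoxy member and the chloro member alike, the dienophile is one and the same alkyne, with a triple bond C7-C5, a methyl group on C5 and a cyano group on C7. The diene in each member has the same four-carbon chain, C9, C2, C8 and C3, with double bonds C2-C9 and C3-C8 and an unsubstituted methylene end at C3. Two carbon-carbon bonds form: C3-C7 joins the methylene end to the cyano-bearing alkyne carbon, and C9-C5 joins the opposite diene end to the methyl-bearing alkyne carbon. In the same step, C3-C8 drops to a single bond, C2-C9 drops to a single bond, C8-C2 rises to a double bond, and C7-C5 changes from a triple to a double bond. The members differ in one group, which stands directly on C9, a reacting atom and one end of the new bond C9-C5: the methoxy member has a methoxy group there, bound through its oxygen, and the chloro member a chlorine atom. Each product is a six-membered carbocycle, a cyclohexadiene, with the ring atoms C9, C2, C8, C3, C7 and C5. In it, C3 is a ring methylene and C9 a saturated ring carbon that carries one hydrogen and the group.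

The two barriers have the same kind of zero: the separated molecules; at 1.0 kcal/mol or less a gap counts as too close to call; electronic energy and the level B3LYP-D3(BJ)/def2-SVP apply to every barrier here; one set of geometries, from the gas phase, serves both media. In the gas phase the barrier is 20.1 kcal/mol for the methoxy member and 23.1 kcal/mol for the chloro member; between the two lies a gap of 3.0 kcal/mol, the methoxy member being the lower. In a conductor-like polarizable continuum model of toluene one finds a barrier of 20.2 kcal/mol for the methoxy member and of 23.2 kcal/mol for the chloro member: the methoxy member has the lower barrier, by 3.0 kcal/mol. Set against the gas phase, the conductor-like model of toluene moves the methoxy member's barrier by +0.1 kcal/mol and the chloro member's by +0.1 kcal/mol; the gap, the chloro member's barrier less the methoxy member's, stays at +3.0 kcal/mol: unchanged to the tenth. Among 210 counted pairs that 233 reactions of the class form, the median size of a barrier's move is 0.3 kcal/mol, that of a gap's move 0.2 kcal/mol; 0.5 kcal/mol or less is the move of eight gaps in ten; the order that is called in the gas phase, in 135 pairs, stands in the conductor-like model of toluene in 126, is turned round in none and is too close to call in 9; this pair is among those counted. For a further pair of this class, carry the gap over from the gas phase to the conductor-like model of toluene unchanged and allow 0.5 kcal/mol, which covers eight cases of ten; the barriers themselves move somewhat further: 0.3 kcal/mol in the median against 0.2 kcal/mol, less than twice as far; these numbers leave aside how near the continuum model comes to the truth. Here the gap moves by 0.0 kcal/mol, which is within the allowance of 0.5 kcal/mol; the pair's order holds: the methoxy member has the lower barrier in the gas phase and in the conductor-like model of toluene.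

How often such an estimate holds was counted on some computed cases of the class; for further cases it may hold less often.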